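How close can a forecast made from the structures alone come to what the calculation finds for this molecule?

Start with what the forecaster could see, and what it could not. It had the drawn structures, the bonds that change, the level, the medium and the question. It had no number from the calculation: no energy, no length, no bond order. Look at the same drawing, with its labelled atoms: `CC[C:7](COC/[CH:5]=[CH:1]/[CH:9]=[CH2:6])=[CH2:2]>>CC[C@:7]12COC[C@H:5]1[CH:1]=[CH:9][CH2:6][CH2:2]2`.

As drawn, from left to right, this step is an intramolecular Diels-Alder reaction.

Read the labels with me. C7 carries the ethyl group, a methylene that leads through oxygen and a second methylene to C5, and a double bond to the methylene end C2. From C5 runs a chain of four carbons, C5, C1, C9 and C6, with its two double bonds at the ends of the chain. Two bonds form, C6-C2 and C5-C7. C9-C1 rises to a double bond. C6-C9 drops to a single bond, C1-C5 drops to a single bond and C2-C7 drops to a single bond. The product holds a six-membered ring of carbons fused to a five-membered ring with the oxygen in it.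

The forecaster then turned to the barrier. It reasoned that neither partner carried an activating group. The forecaster thought that such a pairing would need a real climb. The forecaster argued that the tether would bring the partners within reach, and it expected that help to keep the barrier from being extreme. The forecaster concluded with one figure for the barrier.

The forecaster expected the two forming bonds to differ. It reasoned that C7 would become a quaternary center bearing the ethyl group, and it expected approach to that carbon to be the harder. The forecaster thought that the bare methylene C2 and the terminal carbon C6 would meet more readily. It expected the tether to pull C5 toward C7, but it judged that C5-C7 would stay the longer of the two bonds at the transition state. It guessed a length for each bond.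

The forecaster judged that both new bonds would still be far from their final lengths. It expected the chain of four carbons to have only partly lost its conjugation. It concluded that the transition state would be central.

Now to the calculation. The ring fusion at its saddle point is cis, and the path has a single stage. Here the level is B3LYP-D3(BJ)/def2-SVP in the gas phase, energies are told in electronic energy and a barrier is measured from the minimum at the reactant end of the path, save where something else is named.

The climb comes out as a barrier of 18.2 kcal/mol in electronic energy above the minimum at the reactant end of the path at B3LYP-D3(BJ)/def2-SVP in the gas phase. The blind forecast of 25.0 kcal/mol for the barrier in electronic energy above the minimum at the reactant end of the path at B3LYP-D3(BJ)/def2-SVP in the gas phase came out 6.8 kcal/mol too high. The whole step comes with a reaction energy of -38.6 kcal/mol in electronic energy between the minima at the two ends of the path at B3LYP-D3(BJ)/def2-SVP in the gas phase.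

Next, the geometry of the saddle point. The optimised structure has C6-C2 measuring 2.18 Å at the transition state. The forecast of 2.18 Å for C6-C2 came out exactly right, which counts as a hit. The other new bond appears with C5-C7 measuring 2.34 Å. The forecast of 2.35 Å for C5-C7 came out 0.01 Å too long, which counts as a hit. Side by side, C6-C2 at the transition state, 2.18 Å, is shorter than C5-C7, 2.34 Å. For scale, the product holds C6-C2 measuring 1.53 Å at the product end of the path and C5-C7 measuring 1.55 Å.

What remains is the look of the transition state, and here bond orders and charges can speak. Charges are IAO charges and bond orders are Wiberg bond orders in the IAO basis. The two forming bonds show a bond order of 0.41 for C6-C2 at the transition state and a bond order of 0.29 for C5-C7. Along the chain of four carbons the computed structure has a bond order of 1.38 for C9-C1, a bond order of 1.48 for C6-C9 and a bond order of 1.51 for C1-C5. The old double bond of the other partner shows a bond order of 1.50 for C2-C7.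

The charges of the two methylene ends can be set beside their starting values. The calculation has C6 with a charge of -0.28 e at the reactant end of the path and C6 with a charge of -0.24 e at the transition state. The partner carbon shows C2 with a charge of -0.31 e at the reactant end of the path and C2 with a charge of -0.27 e at the transition state.

How far have the new bonds come? C6-C2 stands at 40% of its change in bond order, and C5-C7 stands at 29% of its change in bond order. On average the two forming bonds stand at 35% of their change in bond order. The blind forecast that the transition state would be central does not hold: this is an early transition state.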